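Going by the labels in `CC(=O)c1ccc([C:7]([C:9](C)=[CH2:8])=[N+:2]=[N-:4])cc1>>CC(=O)c1ccc([C:7]2=[C:9](C)[CH2:8][N:4]=[N:2]2)cc1`, C8-N4 is the one bond to make, C8-C9 and C7-N2 each drop to a single bond, and C9-C7 rises to a double bond. The step drawn here, read from left to right, is a 1,5-electrocyclisation of a vinyldiazo compound to a 3H-pyrazole. The starting material `[CH2:8]=[C:9](C)[C:7](=[N+:2]=[N-:4])c1ccc(C(C)=O)cc1` is one molecule, so the new bond closes a ring within it. Its carbon C7 carries three things: the diazo group, joined through N2 with N4 at the outer end; a benzene ring; and the alkene carbon C9. N2 has the formal positive charge and N4 the formal negative one. The benzene ring has an acetyl group at the position para to C7. C9 carries a methyl group and is double-bonded to C8, a methylene end with two hydrogens. N4 and C8 are the two atoms that have to meet, at the two ends of a chain of five atoms running N4, N2, C7, C9, C8. No bond breaks outright in the drawing. The product `CC(=O)c1ccc([C:7]2=[C:9](C)[CH2:8][N:4]=[N:2]2)cc1` holds a new five-membered ring closed by C8-N4, with no formal charges left. N4 now bears C8 alongside N2, and C8 is a ring methylene carbon between N4 and C9. On geometries from B3LYP-D3(BJ)/def2-SVP throughout: electronic energies in the gas phase, with barriers from the reactant at its lowest located minimum. From B3LYP-D3(BJ)/def2-SVP to B3LYP-D3(BJ)/def2-TZVP this step's barrier goes from 23.8 kcal/mol to 24.2 kcal/mol: by +0.4 kcal/mol. In its class 99 steps are computed alike, median move +0.1 kcal/mol; eight of ten are found in the span from -0.5 kcal/mol to +0.4 kcal/mol: this step lies at the upper edge of that span. A small median move, +0.1 kcal/mol: the allowance is what to mind; the barrier at B3LYP-D3(BJ)/def2-TZVP of a next step computed alike is estimated by its barrier at B3LYP-D3(BJ)/def2-SVP with the class's median added, give or take 0.6 kcal/mol: the sum lay that near in eight of ten or more of the steps counted. The bare distance between this step's two barriers is 0.4 kcal/mol; once the median is added the distance is 0.3 kcal/mol (the sum: 23.9 kcal/mol): within the allowance. The 99 steps counted include this step.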